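A: How high is the barrier of this step, and how much does the number depend on the level of theory?

B: Let us start with the two new bonds that have to be made in `O=[N+]([O-])/[CH:4]=[CH:1]/[CH:9]=[CH2:5].O=C(C(F)(F)F)[C:2]1=[CH:7]CCC1>>O=C(C(F)(F)F)[C@@:2]12CCC[C@@H:7]1[CH2:5][CH:9]=[CH:1][C@@H:4]2[N+](=O)[O-]`: C5-C7 and C4-C2. C7-C2 drops to a single bond, C1-C4 drops to a single bond, C5-C9 drops to a single bond, and C9-C1 rises to a double bond. Now read the two partners. In the open chain, C5 is the methylene end, C4 at the other end carries the nitro group, and C1 and C9 lie between them. C2 and C7 are the two carbons of the double bond in the five-membered ring, and C2 also carries the carbonyl group with its trifluoromethyl group. At the saddle point the reacting atoms form a ring of six atoms. As drawn, from left to right, this step is a Diels-Alder reaction. The ring that holds the reacting double bond sits under the diene's two inner atoms, and the group on that ring's reacting carbon points away from them.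

The saddle point and the minima on both sides were optimised at B3LYP-D3(BJ)/def2-SVP, and each other level is a single point on those geometries. How high is the barrier at the geometry's own level? What do the other levels give for this same saddle point? And how large is each shift?

As for the energies, here the level is B3LYP-D3(BJ)/def2-SVP in the gas phase, energies are told in electronic energy and a barrier is measured from the separated molecules, save where something else is named. The starting value is a barrier that comes to 8.9 kcal/mol above the separated molecules, in electronic energy at B3LYP-D3(BJ)/def2-SVP in the gas phase. Take next the level that differs by its basis set alone, which gives a barrier that comes to 8.9 kcal/mol above the separated molecules, in electronic energy at B3LYP-D3(BJ)/6-31G(d)//B3LYP-D3(BJ)/def2-SVP in the gas phase. Then comes the level with another functional and another basis set, and there the calculation finds a barrier that comes to 19.2 kcal/mol above the separated molecules, in electronic energy at ωB97X-D/def2-TZVP//B3LYP-D3(BJ)/def2-SVP in the gas phase.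

What about the whole step, from the separate molecules to the product? The geometry's own level has a reaction energy that comes to -37.4 kcal/mol between the separate, relaxed molecules of the two sides, in electronic energy at B3LYP-D3(BJ)/def2-SVP in the gas phase. The level with the other basis set has a reaction energy that comes to -35.7 kcal/mol between the separate, relaxed molecules of the two sides, in electronic energy at B3LYP-D3(BJ)/6-31G(d)//B3LYP-D3(BJ)/def2-SVP in the gas phase. The remaining level has a reaction energy that comes to -35.6 kcal/mol between the separate, relaxed molecules of the two sides, in electronic energy at ωB97X-D/def2-TZVP//B3LYP-D3(BJ)/def2-SVP in the gas phase.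

Now back to the barrier, with each single point set beside the geometry's own level, in the same order. In electronic energy in the gas phase, the change from B3LYP-D3(BJ)/def2-SVP to B3LYP-D3(BJ)/6-31G(d)//B3LYP-D3(BJ)/def2-SVP moves the barrier, counted from the separated molecules, by 0.0 kcal/mol: the two values count as about the same. In electronic energy in the gas phase, the change from B3LYP-D3(BJ)/def2-SVP to ωB97X-D/def2-TZVP//B3LYP-D3(BJ)/def2-SVP raises the barrier, counted from the separated molecules, by 10.3 kcal/mol.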